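Look at the two partners in `CC[C:6]#[N+:5][O-:3].CCC[C:2]#[N:1]>>CCC[c:2]1[o:3][n:5][c:6](CC)[n:1]1`. What sits on the reacting atoms? C6 carries an ethyl group and is joined by a triple bond to N5, which bears the formal positive charge. O3, the other neighbour of N5, bears the formal negative charge. C2 carries a propyl group and is joined by a triple bond to N1. Now read across the arrow. Each end of the first partner finds an atom of the cyano group: O3 bonds to C2, and C6 bonds to N1. Those two new bonds close a five-membered ring of C2, O3, N5, C6 and N1, with the ethyl group still on C6 and the propyl group still on C2. Nothing leaves: every heavy atom of both partners ends up in the product.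

The step drawn here, read from left to right, is a 1,3-dipolar cycloaddition of a nitrile oxide to a cyano group.

What do you want to know about this step? How high is its barrier? From where is that barrier counted, and with which method? You will meet several numbers for this one saddle point.

Start with the convention: here the level is ωB97M-V/def2-TZVP//B3LYP-D3(BJ)/def2-SVP in the gas phase, energies are told in electronic energy and a barrier is measured from the separated molecules, save where something else is named. On that footing the calculation gives the step a 13.1 kcal/mol barrier at ωB97M-V/def2-TZVP//B3LYP-D3(BJ)/def2-SVP in the gas phase, in electronic energy, above the separated molecules.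

Where else can you start counting? The two partners also form a complex, a minimum at the reactant end of the path. The same saddle point carries a 21.4 kcal/mol barrier at ωB97M-V/def2-TZVP//B3LYP-D3(BJ)/def2-SVP in the gas phase, in electronic energy, above the complex of the two partners. How far apart do the two zeros lie? Counted from the complex of the two partners the barrier in electronic energy at B3LYP-D3(BJ)/def2-SVP in the gas phase is 10.5 kcal/mol higher than counted from the separated molecules. One caution: in a basis of this size each partner borrows the other's basis functions once the two are close, which lowers the complex and the transition state by a few kcal/mol against the separated molecules (basis-set superposition).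

Now keep the structures and swap the energy method. What does each method give? With the saddle point and the minima on both sides kept as optimised at B3LYP-D3(BJ)/def2-SVP, the barrier in electronic energy above the separated molecules in the gas phase comes to 10.2 kcal/mol at B3LYP-D3(BJ)/def2-SVP, 10.3 kcal/mol at PBE0-D3(BJ)/def2-SVP, 14.8 kcal/mol at ωB97X-D/6-311+G(d,p), 13.5 kcal/mol at ωB97X-D/def2-SVP and 13.1 kcal/mol at ωB97M-V/def2-TZVP.

How does each one stand against the method that supplied the geometries? Take the three shifts in turn. To begin with, set against B3LYP-D3(BJ)/def2-SVP, PBE0-D3(BJ)/def2-SVP//B3LYP-D3(BJ)/def2-SVP moves the barrier, counted from the separated molecules, by 0.1 kcal/mol: the two values count as about the same; both barriers are in electronic energy in the gas phase. Next, set against B3LYP-D3(BJ)/def2-SVP, ωB97X-D/def2-SVP//B3LYP-D3(BJ)/def2-SVP raises the barrier, counted from the separated molecules, by 3.3 kcal/mol; both barriers are in electronic energy in the gas phase. Finally, set against B3LYP-D3(BJ)/def2-SVP, ωB97X-D/6-311+G(d,p)//B3LYP-D3(BJ)/def2-SVP raises the barrier, counted from the separated molecules, by 4.6 kcal/mol; both barriers are in electronic energy in the gas phase.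

Where does the step lead?

The step has a reaction energy of -50.6 kcal/mol at ωB97M-V/def2-TZVP//B3LYP-D3(BJ)/def2-SVP in the gas phase, in electronic energy, between the minima at the two ends of the path. It also shows a reaction energy of -44.8 kcal/mol at B3LYP-D3(BJ)/def2-SVP in the gas phase, in electronic energy, between the minima at the two ends of the path.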